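`[RhH2+:5]<-1<-2(<-[P:2](CC[P:1]2(C)C)(C)C)(<-[CH:6](c2c(cccc2)-c2n(c(=O)c3ccc(C)cc3c2Br)C)=[CH2:4]1)<-[OH]C`

How high is the barrier when H5 moves from Rh5 to C4? The step is drawn here: `[RhH2+:5]<-1<-2(<-[P:2](CC[P:1]2(C)C)(C)C)(<-[CH:6](c2c(cccc2)-c2n(c(=O)c3ccc(C)cc3c2Br)C)=[CH2:4]1)<-[OH]C>>[RhH+:5]<-1(<-[P:2](CC[P:1]1(C)C)(C)C)(<-[OH]C)[C@H:6]([CH3:4])c1ccccc1-c1c(Br)c2c(ccc(C)c2)c(n1C)=O` What happens here is an insertion of an alkene into one rhodium-hydrogen bond of a cationic dihydride. In the starting complex Rh5 bears bis(dimethylphosphino)ethane and methanol. P1 and P2 form a chelate ring with Rh5, and H5 shares the metal with a second hydride that stays in place throughout. The alkene C6-C4 sits side-on on Rh5, with C4 as its terminal carbon and C6 carrying a benzene ring. The neighbouring position of that ring holds a fused lactam with a methyl group on nitrogen, a ring carbonyl, a bromine and a methyl group on its benzo ring. In the end structure C4 is a methyl carbon and C6 a secondary carbon on Rh5. Energies and geometries come from a neural network potential, OrbMol v2. One arrangement of the ligands was computed, and the complex is a cation with one charge, computed without a counterion. The alkene starts lined up with the bond from Rh5 to H5, so no turn is in the barrier.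

A forecaster was given the drawing, the type of step and a note on the start, and no number. It read the metal as a trivalent rhodium cation and reasoned that the positive charge made the alkene a good acceptor of hydride, with little reorganisation needed. It sent H5 to the terminal carbon C4 and left C6 on the metal as a secondary benzylic alkyl, the favoured direction, as the unhindered end took the hydrogen and the aryl ring could support what the forecaster mistook for electron-poor character developing at C6, a carbon that hydride transfer to C4 instead makes carbanion-like. A phosphine opposite the hydride was thought to weaken Rh5-H5 and help the shift, while the ortho isoquinolone group was taken to twist the aryl ring, costing some conjugation but adding only modest strain from its distant position. Labile methanol and the remaining hydride let the coordination sphere flex, and an unsaturated alkyl hydride product, probably helped by an agostic contact from the new methyl group or by contact with the arene, pointed to a step roughly neutral to mildly downhill. The forecaster therefore settled on a low barrier and a tight saddle point, with the hydrogen still near the metal, Rh5-H5 stretched and C4-H5 still long.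

The calculation begins with the geometry. C4-H5 forms, and Rh5-H5 and Rh5-C4 pass into an agostic contact. Rh5-H5 is 1.58 Å in the first minimum, 1.62 Å at the transition state and 1.80 Å in the second minimum. On Rh5-H5 at the saddle point the forecaster offered 1.70 Å, which is 0.08 Å too long. At the saddle point Rh5-C4 stands at 2.24 Å; it is 2.28 Å in the first minimum and 2.30 Å in the second minimum, and at the saddle point C6-C4 is 1.42 Å; it is 1.37 Å in the first minimum and 1.49 Å in the second minimum. Rh5-C6 is 2.19 Å at the transition state and 2.09 Å in the second minimum. In the first minimum Rh5-P2 is 2.37 Å, at the saddle point 2.33 Å, in the second minimum 2.25 Å, and in the first minimum Rh5-P1 is 2.25 Å, at the saddle point 2.29 Å, in the second minimum 2.34 Å. In the first minimum the angle Rh5-H5-C4 is 71°, at the transition state about 90°, in the second minimum 98°. C4-H5 is 1.20 Å in the second minimum; the saddle-point length of C4-H5 is left out, as the method fixes it less well. At the end H5 and C4 are held by Rh5 in an agostic contact, which the drawing leaves out.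

The energies come next. OrbMol v2 aims to copy ωB97M-V/def2-TZVPD; a small network trained at this level on like steps corrected the electronic energies. Zero-point energy is not part of the electronic energies, while a hydrogen moves in this step. The scale is gas-phase electronic energy, from the starting minimum. The calculation yields an activation barrier of 4.2 kcal/mol. A single initial conformer lies behind the barrier. The guess for the barrier, 6.0 kcal/mol, lay 1.8 kcal/mol too high. The end lies at 0.2 kcal/mol against the start, which counts as level.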